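`N#C[C:4]1=[C:7]([N+](=O)[O-])[C@H:3]2O[C@@H:5]1[CH:6]=[CH:2]2`

C3-C2 and C5-C6 are the bonds to look at in the reaction `N#C[C:4]1=[C:7]([N+](=O)[O-])[C@H:3]2O[C@@H:5]1[CH:6]=[CH:2]2>>N#C[c:4]1[c:7]([N+](=O)[O-])[cH:3]o[cH:5]1.[CH:2]#[CH:6]`. The step drawn here, read from left to right, is a retro-Diels-Alder loss of an alkyne from a 7-oxanorbornadiene to a furan. On the left stands one molecule, a bicycle in which a single oxygen bridge spans a six-membered carbon ring. That oxygen joins C3 and C5, each of which carries one hydrogen. Two carbon bridges run between these atoms: C7 and C4 on one side, C2 and C6 on the other. C7-C4 is drawn double, with the nitro group on C7 and the cyano group on C4. C6-C2 is also drawn double, and C2 and C6 each carry one hydrogen. On the right stand two molecules. One is the furan, whose ring atoms are the oxygen, C3, C7, C4 and C5. The other is acetylene, made up of C2 and C6 with their hydrogens. C3-C2 and C5-C6 are both gone, and no bond joins the furan to the acetylene. No bond is new between atoms that are unbonded on the left. In the furan as drawn, C3-C7 rises to a double bond, C4-C5 rises to a double bond, and C7-C4 drops to a single bond. C6-C2 is drawn triple in the acetylene. Electronic energies in the gas phase are used throughout; one set of geometries, optimised at B3LYP-D3(BJ)/def2-SVP, serves both levels; a reaction energy is the difference between the separate, relaxed molecules of the two sides. From B3LYP/def2-SVP to B3LYP-D3(BJ)/def2-SVP this step's reaction energy goes from 11.2 kcal/mol to 16.8 kcal/mol; the shift is +5.6 kcal/mol. Among the 242 steps counted for this class, the shift has a median of +7.0 kcal/mol, eight of ten from +5.5 kcal/mol to +10.2 kcal/mol; among those counted, this step lies inside that span. Given a further step of the class, the reaction energy at B3LYP-D3(BJ)/def2-SVP is estimated as the one at B3LYP/def2-SVP plus 7.0 kcal/mol, with a margin of 3.2 kcal/mol, that span's farthest reach from its median; it is the shift's spread that the margin measures: how near either level comes to the true value is another matter. Worked on this step, 11.2 kcal/mol plus 7.0 kcal/mol makes 18.2 kcal/mol, where B3LYP-D3(BJ)/def2-SVP gives 16.8 kcal/mol; the difference, 1.4 kcal/mol, is inside the margin.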